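Let me start with the structures. Here is the step: `[CH2:9]=[N+:5]=[N-:1].CC(C)(C)[CH:4]=[C:2](C)C>>CC(C)(C)[C@@H:4]1[N:1]=[N:5][CH2:9][C:2]1(C)C`. On the alkene, C4 carries a tert-butyl group and one hydrogen, and C2 carries two methyl groups. On the other partner, C9 is a methylene end, N5 is the central nitrogen and N1 is the terminal nitrogen. Now the product. C9-C2 forms and N1-C4 forms, so a ring of five atoms closes through C2, C4, N1, N5 and C9. C2-C4 drops to a single bond, and C9-N5 drops to a single bond too. The step drawn here, read from left to right, is a 1,3-dipolar cycloaddition of a diazo compound to an alkene.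

I fix the geometry next. The saddle point and the minima on both sides were optimised at B3LYP-D3(BJ)/def2-SVP, and every other level is a single point on those geometries. At the saddle point the reacting atoms form a ring of five atoms. Two questions are open. How high is the barrier at the geometry's own level? How far from that value does each other level stand?

Unless something else is named, barriers are counted from the separated molecules and given in electronic energy, in the gas phase, at B3LYP-D3(BJ)/def2-SVP. For the geometry's own level I write down a 16.2 kcal/mol barrier in electronic energy above the separated molecules at B3LYP-D3(BJ)/def2-SVP in the gas phase. The whole step has a reaction energy that comes to -32.8 kcal/mol in electronic energy between the separate, relaxed molecules of the two sides at B3LYP-D3(BJ)/def2-SVP in the gas phase.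

I go one functional at a time, one basis set after another. What does B3LYP-D3(BJ)/6-31G(d) give? I note a 14.6 kcal/mol barrier in electronic energy above the separated molecules at B3LYP-D3(BJ)/6-31G(d)//B3LYP-D3(BJ)/def2-SVP in the gas phase. Beside it stands a reaction energy that comes to -36.5 kcal/mol in electronic energy between the separate, relaxed molecules of the two sides at B3LYP-D3(BJ)/6-31G(d)//B3LYP-D3(BJ)/def2-SVP in the gas phase. With B3LYP-D3(BJ)/def2-SVP as the reference, B3LYP-D3(BJ)/6-31G(d)//B3LYP-D3(BJ)/def2-SVP gives a barrier, counted from the separated molecules, that is 1.6 kcal/mol lower, in electronic energy in the gas phase.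

Same functional, next basis set: B3LYP-D3(BJ)/def2-TZVP. My note here is a 19.1 kcal/mol barrier in electronic energy above the separated molecules at B3LYP-D3(BJ)/def2-TZVP//B3LYP-D3(BJ)/def2-SVP in the gas phase. For the whole step I have a reaction energy that comes to -27.6 kcal/mol in electronic energy between the separate, relaxed molecules of the two sides at B3LYP-D3(BJ)/def2-TZVP//B3LYP-D3(BJ)/def2-SVP in the gas phase. With B3LYP-D3(BJ)/def2-SVP as the reference, B3LYP-D3(BJ)/def2-TZVP//B3LYP-D3(BJ)/def2-SVP gives a barrier, counted from the separated molecules, that is 2.9 kcal/mol higher, in electronic energy in the gas phase.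

Now I change the functional and take PBE0-D3(BJ)/def2-SVP. This single point yields a 16.0 kcal/mol barrier in electronic energy above the separated molecules at PBE0-D3(BJ)/def2-SVP//B3LYP-D3(BJ)/def2-SVP in the gas phase. The step itself shows a reaction energy that comes to -40.9 kcal/mol in electronic energy between the separate, relaxed molecules of the two sides at PBE0-D3(BJ)/def2-SVP//B3LYP-D3(BJ)/def2-SVP in the gas phase. With B3LYP-D3(BJ)/def2-SVP as the reference, PBE0-D3(BJ)/def2-SVP//B3LYP-D3(BJ)/def2-SVP moves the barrier, counted from the separated molecules, by no more than 0.2 kcal/mol, in electronic energy in the gas phase: the two values count as about the same.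

I keep that functional and move on to PBE0-D3(BJ)/def2-TZVP. I record an 18.2 kcal/mol barrier in electronic energy above the separated molecules at PBE0-D3(BJ)/def2-TZVP//B3LYP-D3(BJ)/def2-SVP in the gas phase. Next to it I put a reaction energy that comes to -37.7 kcal/mol in electronic energy between the separate, relaxed molecules of the two sides at PBE0-D3(BJ)/def2-TZVP//B3LYP-D3(BJ)/def2-SVP in the gas phase. With B3LYP-D3(BJ)/def2-SVP as the reference, PBE0-D3(BJ)/def2-TZVP//B3LYP-D3(BJ)/def2-SVP gives a barrier, counted from the separated molecules, that is 2.0 kcal/mol higher, in electronic energy in the gas phase.

One level remains: M06-2X/6-31G(d). The saddle point there stands at a 17.5 kcal/mol barrier in electronic energy above the separated molecules at M06-2X/6-31G(d)//B3LYP-D3(BJ)/def2-SVP in the gas phase. The two sides of the step are separated by a reaction energy that comes to -42.9 kcal/mol in electronic energy between the separate, relaxed molecules of the two sides at M06-2X/6-31G(d)//B3LYP-D3(BJ)/def2-SVP in the gas phase. With B3LYP-D3(BJ)/def2-SVP as the reference, M06-2X/6-31G(d)//B3LYP-D3(BJ)/def2-SVP gives a barrier, counted from the separated molecules, that is 1.3 kcal/mol higher, in electronic energy in the gas phase.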